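What the forecaster could see was the drawn reaction, `[H]/N=[C:4](\[C:6](=O)O)[CH2:3][C:1](=O)C#C>>N=[C:4]=[CH2:3].C#C[C:1](=O)[C:6](=O)O`, the list of bonds that change, and the kind of barrier that was asked for. What it could not see was any energy, any distance or any bond order. The reactant `[H]/N=[C:4](/[CH2:3][C:1](=O)C#C)[C:6](=O)O` carries a carboxyl group on the imine carbon C4, and a methylene carbon C3 links C4 to the ketone carbon C1, which bears the alkyne. In the products the carboxyl carbon C6 is attached to C1. C6-C1 forms, C3-C1 breaks and C6-C4 breaks. C3 and C4 stay joined and leave as `[CH2:3]=[C:4]=N`, while C1 and C6 leave as `C#C[C:1](=O)[C:6](=O)O`. The reacting atoms C6, C1, C3 and C4 form a ring of four atoms at the transition state.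

The forecaster pictured the carboxyl carbon straddling C4 and C1 during its shift along the chain. It reasoned that both partial bonds to the migrating carbon would be long and weak at once. The forecaster judged that neither the neighbouring groups nor any orbital match would ease such a shift. It expected the ring of partial bonds to be costly, and it expected a high barrier on that ground. The two bonds to C6 should, in the forecaster's view, be equally long at the saddle point. The forecaster reasoned that bond making and bond breaking would be roughly balanced, so that the transition state should lie at a central position.

The geometry comes before the energy. For the bond that attaches the carboxyl carbon to the ketone carbon, the optimised saddle point has a C6-C1 distance of 1.94 Å at the transition state, against a C6-C1 distance of 1.55 Å at the product end of the path. On this distance, the blind forecast of 2.05 Å for C6-C1 at the transition state came out 0.11 Å too long, which counts as a hit. The bond from the carboxyl carbon to the imine carbon starts from a C6-C4 distance of 1.52 Å at the reactant end of the path, and the saddle point shows a C6-C4 distance of 2.35 Å at the transition state. The forecast of 2.05 Å for C6-C4 came out 0.30 Å too short. The third bond of the list goes from a C3-C1 distance of 1.53 Å at the reactant end of the path to a C3-C1 distance of 1.63 Å at the transition state.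

How far has each bond come in electronic terms? For what follows, the charges are IAO charges and the bond orders are of Wiberg's kind, in the IAO basis, at B3LYP-D3(BJ)/def2-SVP. In the calculation, C6-C1 has made 53% of its change in bond order at the transition state, and C6-C4 has made 85% of its change in bond order. For the bond between the methylene carbon and the ketone carbon, C3-C1 has made 20% of its change in bond order. Across the set, the three forming and breaking bonds have made 53% of their change in bond order on average. Regarding the place of the saddle point on the path, the blind forecast that the transition state would be central holds: the transition state is central.

There remains the height of the saddle point. As a convention, barriers are counted from the minimum at the reactant end of the path; unless something else is named they are given in electronic energy, in the gas phase, at ωB97M-V/def2-TZVP//B3LYP-D3(BJ)/def2-SVP. The products lie at a reaction energy of 33.6 kcal/mol in electronic energy between the minima at the two ends of the path at ωB97M-V/def2-TZVP//B3LYP-D3(BJ)/def2-SVP in the gas phase. Across the three functionals, with the saddle point and the minima on both sides kept as optimised at B3LYP-D3(BJ)/def2-SVP, the barrier in electronic energy above the minimum at the reactant end of the path in the gas phase comes to 86.8 kcal/mol at B3LYP-D3(BJ)/def2-SVP, 87.3 kcal/mol at M06-2X/def2-TZVP and 88.5 kcal/mol at ωB97M-V/def2-TZVP. Set against that last value, the blind forecast of 52.0 kcal/mol for the barrier in electronic energy above the minimum at the reactant end of the path at ωB97M-V/def2-TZVP//B3LYP-D3(BJ)/def2-SVP in the gas phase came out 36.5 kcal/mol too low.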